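Look at the two molecules with me, the way somebody without a computer would. The forecaster thought at once of a three-nitrogen unit adding across a carbon-carbon double bond that carries an aldehyde group. Here is the whole step as drawn: `CC(C)[N:4]=[N+:2]=[N-:5].C/[CH:9]=[CH:6]/C=O>>CC(C)[N:4]1[N:2]=[N:5][C@@H:6](C=O)[C@@H:9]1C`. For names, partner A is `CC(C)[N:4]=[N+:2]=[N-:5]`, which bears N2, N4 and N5, and partner B is `C/[CH:9]=[CH:6]/C=O`, which bears C6 and C9. What must happen? N4-C9 forms and N5-C6 forms, so a five-membered ring closes in the product. N4 bears the isopropyl group, C9 bears a methyl group, and C6 bears the aldehyde group.

How did the forecaster go on from there? The forecaster reasoned that C9 should be the electrophilic carbon of partner B, but mistook N5 for the nucleophilic end of partner A, which in an azide is the substituted nitrogen, N4. From that mistaken premise, the forecaster argued that the leading orbital interaction would join N5 to C9, so the pairing given should be the electronically less favourable one. It reasoned that the isopropyl group on N4 and the methyl group on C9 would get in each other's way, and it thought that this should add to the cost. The forecaster assumed that additions of this type have high intrinsic barriers, so the barrier was expected to be raised further by the supposed mismatch. On the geometry, the forecaster pictured N5-C6 as the shorter of the two contacts at the saddle point, while N4-C9 was expected to be the longer one. The forecaster judged that both partners would reorganise only slightly, and it concluded that the transition state should be called central.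

Now to the computed saddle point, where the reacting atoms form a ring of five atoms and the aldehyde carbonyl group is s-cis to the reacting C6-C9 double bond. How many stages does the path have? In the calculation, the path has a single stage. Take the contact at the methyl-bearing carbon: the optimised structure has an N4-C9 distance of 1.98 Å at the transition state. On this contact, the forecast of 2.30 Å for N4-C9 came out 0.32 Å too long. And the contact at the aldehyde-bearing carbon? There you find an N5-C6 distance of 2.31 Å. The forecast of 2.15 Å for N5-C6 came out 0.16 Å too short. For scale, the ring when closed shows an N4-C9 distance of 1.47 Å at the product end of the path and an N5-C6 distance of 1.49 Å.

Distances are one measure; how far has the bonding itself come? A word on definitions: bond orders are Wiberg bond orders in the IAO basis and charges are IAO charges, at B3LYP-D3(BJ)/def2-SVP. By that measure, N4-C9 has covered 44% of the way to its product bond order at the transition state, and N5-C6 has covered 29% of the way to its product bond order. You can condense this, for on average the two forming bonds stand at 36% of their change in bond order. As to where the saddle point lies along the path, the blind forecast that the transition state would be central does not hold: this is an early transition state.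

What do the frontier orbitals say? Computed for the two partners, the gap from the HOMO of partner B to the LUMO of partner A at B3LYP-D3(BJ)/def2-SVP, 6.3 eV, is larger than the gap from the HOMO of partner A to the LUMO of partner B at B3LYP-D3(BJ)/def2-SVP, 5.1 eV.

Now you need energies, and a convention for them: the level is ωB97M-V/def2-TZVP//B3LYP-D3(BJ)/def2-SVP in the gas phase and the energies are given in electronic energy, unless something else is named; a barrier is counted from the separated molecules. Where does the cost of reaching the saddle point sit? Splitting it between the partners, the 19.5 kcal/mol of electronic energy to distort partner A, the 9.9 kcal/mol of electronic energy to distort partner B and the electronic interaction energy of -20.5 kcal/mol between them add up to the barrier of 8.9 kcal/mol in electronic energy above the separated molecules at B3LYP-D3(BJ)/def2-SVP in the gas phase. What does the closed ring give back? The step ends with a reaction energy of -26.5 kcal/mol in electronic energy between the separate, relaxed molecules of the two sides at ωB97M-V/def2-TZVP//B3LYP-D3(BJ)/def2-SVP in the gas phase. Finally, how high is the climb itself? The saddle point stands at a barrier of 15.2 kcal/mol in electronic energy above the separated molecules at ωB97M-V/def2-TZVP//B3LYP-D3(BJ)/def2-SVP in the gas phase. Set against that number, the blind forecast of 27.5 kcal/mol for the barrier in electronic energy above the separated molecules at ωB97M-V/def2-TZVP//B3LYP-D3(BJ)/def2-SVP in the gas phase came out 12.3 kcal/mol too high.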